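`C[C@@H:2](C(=O)C(F)(F)F)[c:9]1[n:7][o:6][c:4](=O)[o:1]1`

Four bonds to make or break: C2-N7, C2-C9, N7-O6 and C4-O1, all in `C[C@@H:2](C(=O)C(F)(F)F)[c:9]1[n:7][o:6][c:4](=O)[o:1]1>>C[C@@H:2](C(=O)C(F)(F)F)[N:7]=[C:9]=[O:1].O=[C:4]=[O:6]`. The step drawn here, read from left to right, is a loss of carbon dioxide from a dioxazolone to an isocyanate (the Lossen type).

Left side, one molecule, `C[C@@H:2](C(=O)C(F)(F)F)[c:9]1[n:7][o:6][c:4](=O)[o:1]1`, with a five-membered ring. Going round it: C9, N7, O6, C4, O1, and O1 closes back onto C9. C4 also carries a carbonyl oxygen outside the ring. Outside the ring, C9 is bonded to C2. C2 is a stereocentre and bears a methyl group, a hydrogen and a carbonyl carbon, and that carbonyl carbon holds the trifluoromethyl group, making a ketone. Right side, two molecules: the isocyanate `C[C@H:2]([N:7]=[C:9]=[O:1])C(=O)C(F)(F)F` and carbon dioxide `O=[C:4]=[O:6]`. C2-N7 is the one new bond: C2 passes from C9 to N7. C2-C9, N7-O6 and C4-O1 are gone. The ring atoms end up in two molecules: N7, C9 and O1 in the isocyanate, with N7 on C2, and O6, C4 and the outside oxygen in carbon dioxide. C9-O1 rises to a double bond, and O6-C4 rises to a double bond. C9 ends with N7 and O1 as its partners, and C4 with its two oxygens.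

Electronic energies in the gas phase are used throughout; by reaction energy is meant the difference between the separate, relaxed molecules of the two sides; the geometries come from B3LYP-D3(BJ)/def2-SVP and stay the same at both levels. For this step the calculation gives a reaction energy of -41.7 kcal/mol at M06-2X/def2-TZVP and of -40.0 kcal/mol at ωB97M-V/def2-TZVP: a shift of +1.7 kcal/mol. Among the 256 steps counted for this class, the median shift is +1.6 kcal/mol, with eight of ten between +1.4 kcal/mol and +1.9 kcal/mol; this step is among those counted and lies inside that span. Given a further step of the class, the reaction energy at ωB97M-V/def2-TZVP is estimated as the one at M06-2X/def2-TZVP plus 1.6 kcal/mol, with a margin of 0.3 kcal/mol, that span's farthest reach from its median; what the margin covers is the shift's spread among the counted steps, not the error of either level. Worked on this step, -41.7 kcal/mol plus 1.6 kcal/mol makes -40.1 kcal/mol, against -40.0 kcal/mol at ωB97M-V/def2-TZVP, a gap of 0.1 kcal/mol, inside the margin.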